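`O=[C:3]1[CH2:8][C@@H:5](C2CC2)[O:1]1>>O=[C:3]=[O:1].C1CC1[CH:5]=[CH2:8]`

`O=[C:3]1[CH2:8][C@H:5](c2ccc(Br)cc2)[O:1]1>>O=[C:3]=[O:1].Brc1ccc([CH:5]=[CH2:8])cc1`

The pair shown is made of two reactions of a single class: from left to right as drawn, a loss of carbon dioxide from a beta-lactone ([2+2] cycloreversion to an alkene) each time.

The cyclopropyl member and the 4-bromophenyl member share one four-membered ring, made of O1, C3, C8 and C5, with a carbonyl oxygen on C3 and a methylene at C8. On the left-hand side of each stands that single ring compound. On the right-hand side stand two separate molecules: carbon dioxide, built from C3, O1 and the carbonyl oxygen, and an alkene, built from C5 and C8 with the group on C5. Two ring bonds are gone on the right-hand side: C8-C3 breaks, and C5-O1 breaks. Two others change in the drawing: C8-C5 rises to a double bond, and O1-C3 rises to a double bond.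

One group is changed from one member to the other: a cyclopropyl ring on C5 in the cyclopropyl member, a 4-bromophenyl ring on C5 in the 4-bromophenyl member. On the left-hand side this group sits directly on C5, an atom whose bond to O1 breaks, and next to C8 and O1. On the right-hand side it stands on C5 of the alkene, at one end of the new double bond, and carbon dioxide carries none of it. The bromine of the 4-bromophenyl group sits on the ring carbon opposite the one bonded to C5.

Neither the kind of energy nor the level changes: each number is an electronic reaction energy at B3LYP-D3(BJ)/def2-SVP; the same structures, those optimised in the gas phase, are used in both media; right-hand side less left-hand side, taken between the separate, relaxed molecules of the two sides: that is either member's reaction energy; two reaction energies within 1.0 kcal/mol of each other are too close to call; otherwise the more negative one is named as the lower. In the gas phase the reaction energy of the cyclopropyl member is -8.2 kcal/mol and that of the 4-bromophenyl member -11.7 kcal/mol; the two differ by 3.5 kcal/mol, with the 4-bromophenyl member the lower. For the reaction energy in a conductor-like polarizable continuum model of toluene the calculation returns -6.9 kcal/mol for the cyclopropyl member and -10.3 kcal/mol for the 4-bromophenyl member; the 4-bromophenyl member's reaction energy is the lower of the two, by 3.4 kcal/mol. The 4-bromophenyl member's reaction energy less the cyclopropyl member's equals the energy of an exchange on paper, in which the 4-bromophenyl member's reaction runs forwards and the cyclopropyl member's backwards. Between the gas phase and the conductor-like model of toluene the shifts in reaction energy are +1.3 kcal/mol for the cyclopropyl member, +1.4 kcal/mol for the 4-bromophenyl member; with its sign, the difference is -3.5 kcal/mol before and -3.4 kcal/mol after the change, 0.1 kcal/mol apart. For 196 pairs from 106 reactions of the class, the median sizes are 1.4 kcal/mol for the shift of a reaction energy and 0.3 kcal/mol for the change of a difference; in eight pairs out of ten the change stays at 0.5 kcal/mol or less; for the 140 pairs that can be ranked in the gas phase, the ranking in the conductor-like model of toluene is the same in 133, reversed in none and too close to call in 7; this pair is part of that count. For a pair of the class that was not counted, the difference in the gas phase serves as the estimate in the conductor-like model of toluene, to within 0.5 kcal/mol eight times out of ten; the ranking is kept in 133 of 140 ranked pairs; the 0.3 kcal/mol of a difference compares with 1.4 kcal/mol for a reaction energy on its own: at least double; what is measured is the change of medium, not the error of the continuum model. Carried over unchanged, this pair's difference would be off by 0.1 kcal/mol, within the 0.5 kcal/mol allowed; in the gas phase as in the conductor-like model of toluene, the lower reaction energy belongs to the 4-bromophenyl member.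

How often such an estimate holds was counted on some computed cases of the class; for further cases it may hold less often.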